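What exactly is drawn? The reaction on the page is `C1/C=C(\C2[C@H]3[C@]4(CCCC[C@@H]([C@H](C(C)([OH:9])C)\C=1)C=24)OC(O3)(C)C)CO.C1CN(CC1)c1cc[n+:4]([C:8](=O)C(C)C)cc1.CC(=O)[O-:5]>>C12[C@@H]3OC(C)(C)O[C@]43CCCC[C@@H]([C@H](C([O:9][C:8](=O)C(C)C)(C)C)/C=C\C=C/2CO)C4=1.[OH:5]C(C)=O.C1CN(c2cc[n:4]cc2)CC1`. On the left, the substrate carries a tertiary hydroxyl group, with H9 on O9. The isobutyryl pyrrolidinopyridinium has its carbonyl carbon C8 bonded to the ring nitrogen N4, and N4 bears the formal positive charge. The acetate bears its formal negative charge on O5. On the right, O9 is bonded to C8 in an ester, the former H9 sits on O5 in acetic acid, and N4 is the neutral ring nitrogen of the pyridine. O9-C8 forms, H9-O5 forms, C8-N4 breaks and O9-H9 breaks. As drawn, the step is an acyl transfer from an acyl pyridinium ion to an alcohol, with a carboxylate taking the proton.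

Two things have to be known: how high the step stands, and where H9 lies between O9 and O5 at the transition state. The forecaster saw the structures, the changing bonds, the method and the questions, but no number.

Take the height. The forecaster reasoned that the acyl pyridinium should be a strong electrophile and that acetate in the gas phase should be a strong base. It expected the pyrrolidino group to reduce that electrophilicity. The forecaster thought that a tetrahedral centre built from a tertiary carbinol oxygen and a carbon with a branched isopropyl group should cost much more than one built from a primary alcohol. The forecaster pictured a strongly bound ion pair that would have to reorganise in part. It expected a barrier above what an unhindered alcohol would need and below that of an uncatalysed addition.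

And H9? The forecaster reasoned that the alcohol oxygen should become a good nucleophile only with alkoxide character. It judged acetate less basic than a tertiary alkoxide. It thought that the developing bond to C8 should pull electron density from O9 and favour release of the proton. It expected H9 to lie near the midpoint but past it, toward O5.

Before any height can be weighed, its terms have to be known. Both energies and geometries were taken from a neural network potential, OrbMol v2. The potential was trained to match ωB97M-V/def2-TZVPD. Every electronic energy holds a correction from a small network trained on related steps at the potential's target DFT level. Energies are gas-phase electronic energy, measured from the starting minimum; at the start of the path the molecules form one complex.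

For the step as drawn, the computation shows a barrier that comes to 17.7 kcal/mol, and the blind forecast of 17.0 kcal/mol for the barrier lies 0.7 kcal/mol under the calculated value. What is the balance between the two sides? This step carries an energy of reaction of -6.5 kcal/mol between the path's two minima, with the products still together as one complex. The start is one located arrangement of the partners, in one conformer, which need not be the lowest.

Now the geometry, beginning at C8. What are the reference distances? They are C8-N4 at 1.47 Å at the reactant end of the path and O9-C8 at 1.36 Å at the product end of the path. The optimised structure shows an O9-C8 distance of 1.80 Å in the transition state and C8-N4 at 1.56 Å in the transition state.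

How much bonding do these distances carry? GFN2-xTB yielded the Wiberg bond orders. C8 shows O9-C8 with a bond order of 0.47 in the transition structure and C8-N4 with a bond order of 0.76. For H9, the same measure brings H9-O5 with a bond order of 0.56 and O9-H9 with a bond order of 0.26.

What remains is the position of H9 in ångström. Its reference distances are O9-H9 at 0.99 Å at the path's reactant end and H9-O5 at 0.98 Å at the path's end. On the side of O5 stands H9-O5 at 1.11 Å in the transition state, and the guess of 1.12 Å for H9-O5 is 0.01 Å longer than the calculated value. On the side of O9 stands O9-H9 at 1.34 Å at the saddle point, and the guess of 1.32 Å for O9-H9 is 0.02 Å shorter than the calculated value. Electronic energies contain no zero-point energy, while a hydrogen moves in this step. The drawing leaves out a hydrogen bond from a hydroxyl hydrogen that stays on its atom to an oxygen (two bonds from O5), present at all three points. At the end of this path the pyridine has left the carbon; a shallow tetrahedral adduct on the way is not ruled out at the reference level.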